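`C[C:1]1(C)O[C:5](O)=[N:9][C:2]1=O`

Both reactants are five-membered rings in which C1 bears two methyl groups and is bonded to the ring oxygen and to the carbonyl carbon C2. C2 is bonded to N9, and N9 is drawn with a double bond to C5, which in turn is bonded to the ring oxygen. The hydroxy member is `C[C:1]1(C)O[C:5](O)=[N:9][C:2]1=O` and the hydrogen member is `C[C:1]1(C)O[CH:5]=[N:9][C:2]1=O`. The one change lies in the group on C5, a hydroxy group or a hydrogen, that is, on an atom that gains a bond. Between reactant and product C1-C5 forms and C1-C2 breaks, which leaves a three-membered ring of C1, C5 and the oxygen, with an isocyanate group on C5, as in `C[C:1]1(C)O[C:5](O)=[N:9][C:2]1=O>>C[C:1]1(C)O[C@@:5]1(O)[N:9]=[C:2]=O`. The reacting atoms C1, C2, N9 and C5 make up a ring of four atoms at the transition state.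

The forecaster reasoned that the lone pair of the hydroxy group delocalises into the carbon-nitrogen double bond of the reactant, and that this stabilisation would be largely given up once C5 turns tetrahedral. It reasoned that a small-ring carbon with two oxygen substituents and an isocyanate group should be worse off than one with a hydrogen. The forecaster judged that donation from the hydroxy group would make C5 less willing to accept the new bond. From the structures the hydrogen member was expected to have the lower barrier, and the hydroxy member was expected to stand above it by a definite gap.

An energy is now needed, and its convention is this: the level is B3LYP-D3/TZVP in the gas phase and the energies are given in electronic energy, unless something else is named; a barrier is counted from the reactant as the data set optimised it on its own. The energies are the RGD1 data set's own, at B3LYP-D3/TZVP; the set assigned each saddle point to its reaction with a trained classifier and reports no path followed from any of them at a DFT level; bond orders and charges are ours, at B3LYP-D3(BJ)/def2-SVP on the data set's geometries. On the two barriers: the blind forecast that the hydrogen member would have the lower barrier does not hold: the barrier in electronic energy at B3LYP-D3/TZVP in the gas phase (above the reactant as the data set optimised it on its own) for the hydrogen member, 84.5 kcal/mol, is higher than that for the hydroxy member, 76.2 kcal/mol. The calculation gives the difference directly: the barrier in electronic energy at B3LYP-D3/TZVP in the gas phase (above the reactant as the data set optimised it on its own) of the hydroxy member lies 8.3 kcal/mol below that of the hydrogen member. On the size of the gap: the blind forecast of 4.0 kcal/mol for the gap by which the hydrogen member would lie below the other, both barriers taken in electronic energy at B3LYP-D3/TZVP in the gas phase (above the reactant as the data set optimised it on its own), came out 12.3 kcal/mol too large.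

The group stands on C5. The bond to ask about next is C1-C5, and the calculation finds that C1-C5 at the transition state of the hydroxy member, 1.84 Å, is shorter than that bond at the transition state of the hydrogen member, 1.88 Å. For the bond that C1 gives up, C1-C2 at the transition state of the hydroxy member, 2.15 Å, is longer than that bond at the transition state of the hydrogen member, 2.10 Å. How far each bond has changed is counted in bond orders: the bond orders are of Wiberg's kind, in the IAO basis, at B3LYP-D3(BJ)/def2-SVP on the data set's geometries. On that count the two members are about the same in the share of its change in bond order that C1-C5 has made and the share of its change in bond order that C1-C2 has made, all at the transition state. Within the hydroxy member, at the transition state of the hydroxy member, C1-C5 is less advanced than C1-C2. As to the position of the saddle point, the transition state is central in both members. There remains the energy between the two sides of each step, where the calculation finds that the reaction energy in electronic energy at B3LYP-D3/TZVP in the gas phase (between the molecules of the two sides, each as the data set optimised it on its own) for the hydroxy member, 28.0 kcal/mol, is higher than that for the hydrogen member, 18.6 kcal/mol.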